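Take a look at this reaction and read off what sits on each reacting atom: `C[C:2](C)=[C:4]=O.C[C:1]#[C:8]C#N>>C[C:2]1(C)[C:4](=O)[C:8](C#N)=[C:1]1C`. As drawn, from left to right, this step is a [2+2] cycloaddition of a ketene with an alkyne to a cyclobutenone. Start with the ketene, `C[C:2](C)=[C:4]=O`. Its C2 carries two methyl groups and is doubly bonded to C4, and C4 carries a doubly bonded oxygen. What about the alkyne, `C[C:1]#[C:8]C#N`? Of its two triply bonded carbons, C1 carries a methyl group and C8 carries a cyano group. You can see at once that the four atoms C2, C4, C1 and C8 bear hydrogen directly nowhere. The two methyl groups on C2 stay in place, as do the methyl group on C1 and the cyano group on C8, and the oxygen stays on C4.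

Which atom meets which? Read the labels across the arrow. Two bonds form: C2-C1 joins the carbon of the ketene that carries the two methyl groups to the carbon of the alkyne that carries one, and C4-C8 joins the carbon of the ketene that carries the oxygen to the carbon of the alkyne that carries the cyano group. And the bonds already present between these atoms? C2-C4 drops to a single bond. C8-C1 is a triple bond in the alkyne and a double bond in the product.

What is new in the product? It is a four-membered ring of C2, C4, C8 and C1, with a ring carbonyl at C4, and C2 now bears its two methyl groups between two ring neighbours.

The geometries come from B3LYP-D3(BJ)/def2-SVP; the barriers, electronic energies in the gas phase, count from the separated molecules. +2.2 kcal/mol: by so much this step's barrier moves from B3LYP-D3(BJ)/def2-SVP, 26.4 kcal/mol, to B3LYP-D3(BJ)/def2-TZVP, 28.6 kcal/mol. The 70 steps of its class computed alike show +2.9 kcal/mol in the median for that change, eight of ten between +2.0 kcal/mol and +3.8 kcal/mol: this step lies inside that span. The barrier at B3LYP-D3(BJ)/def2-SVP with the class's median added came within 0.9 kcal/mol of the barrier at B3LYP-D3(BJ)/def2-TZVP in eight of ten or more of these steps: allow for as much on a next step of the class. For this step too the sum came within the allowance: 29.3 kcal/mol, 0.7 kcal/mol from its barrier at B3LYP-D3(BJ)/def2-TZVP; without the median added the miss is 2.2 kcal/mol; this step is one of the 70 steps counted.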